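A: Start from `[H]/N=[C:2](/C)[CH2:5][C:4](=O)[NH2:6]>>O=[C:4]=[CH2:5].[H]/N=[C:2](/C)[NH2:6]`. Call it the first reaction. C2-N6 forms, C5-C2 breaks and C4-N6 breaks. C5-C4 rises to a double bond.
B: Say what sits on C2 and on C4 in the reactant.
A: C2 is an imine carbon. It carries a methyl group, the imine nitrogen with its one hydrogen, and the methylene C5. C5 leads on to C4, the carbonyl carbon of a primary amide, and N6 is the amino group of that amide. The chain reads imine, methylene, amide.
B: Then N6 changes its partner, from C4 to C2.
A: Yes. The amino group leaves the carbonyl carbon C4 and ends on the imine carbon C2, while the methylene C5 lets go of C2 and stays with C4. The reacting atoms C2, C5, C4 and N6 form a ring of four. One bond forms and two break. At the end `O=[C:4]=[CH2:5]` is ketene, built from C5, C4 and the oxygen, and `[H]/N=[C:2](/C)[NH2:6]` is an amidine, with C2 now holding the methyl group, the imine nitrogen and N6.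
B: Count the bonds to hydrogen on C5 and N6 on both sides.
A: C5 has two hydrogens in the reactant and two in ketene. N6 has two in the amide and two in the amidine. The methyl group keeps its three and the imine nitrogen its one. Eight bonds to hydrogen go in and eight come out, each on the atom where it began.
A: Now `C[CH2:10][CH:7]=O>>C[CH:10]=[C:7]=O.[H][H]`, the second reaction. H10-H7 forms, C10-H10 breaks and C7-H7 breaks. C10-C7 rises to a double bond.
B: Name the groups on C10 and C7.
A: The reactant is propanal. C7 is the aldehyde carbon, with its oxygen and the hydrogen H7. C10 is the methylene next to it, bearing a methyl group, H10 and one other hydrogen. The reacting atoms H10, C10, C7 and H7 form a ring of four. One bond forms and two break here too. The products are `C[CH:10]=[C:7]=O`, a ketene with a methyl group on C10, and `[H][H]`, the hydrogen molecule made of H10 and H7.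
B: Six bonds to hydrogen stand in propanal, and of these C10-H10 breaks and C7-H7 breaks.
A: Four stay on carbon in the methylketene: three in the methyl group and one on C10. The other two hydrogens are now bonded to each other.
B: Set the two carbonyl groups side by side.
A: Both reactants are open chains with a carbonyl carbon next to a methylene. In both, that carbon-carbon bond becomes the double bond of a ketene, and in both the carbonyl carbon gives up one substituent while the neighbouring carbon gives up another. Both have four reacting atoms in a ring. The differences are plain in the drawings too. The first reactant holds two nitrogens, an imine and an amide; the second holds none. What departs from the ketene in the first reaction is an amidine of several heavy atoms, put together by a new carbon-nitrogen bond; in the second it is the hydrogen molecule. The ketene of the first reaction is bare at its methylene end, that of the second carries a methyl group. Reading the reacting atoms off both drawings, in the second reaction a hydrogen is among the atoms whose bonds form or break, in the first reaction none is; both start from one molecule and end as more than one.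
B: Go on from the amide and the aldehyde to their saddle points.
A: Each barrier is counted from the minimum at the reactant end of the path; all stand at ωB97M-V/def2-TZVP on geometries from B3LYP-D3(BJ)/def2-SVP in the gas phase. Temperature 298.15 K; zero-point and thermal terms from a frequency calculation at B3LYP-D3(BJ)/def2-SVP. From electronic energy to free energy, the first reaction's barrier in kcal/mol reads 79.7 (electronic energy), 77.3 (zero-point energy added), 76.9 (enthalpy), 78.5 (free energy, harmonic, 1 atm), 77.9 (free energy, low modes after Grimme, 1 M). For the second reaction, in kcal/mol: 81.6 in electronic energy, 75.6 with zero-point energy, 75.6 as an enthalpy, 75.6 as a free energy (harmonic, 1 atm), 75.6 as a free energy (low modes after Grimme, 1 M). Moving the standard state from 1 atm to 1 M leaves both free-energy barriers as they are: in each reaction one species goes in and one saddle point comes out. What is left of the last step once the standard state is set aside, -0.6 in the first reaction and 0.0 kcal/mol in the second, is the low modes' treatment after Grimme.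
B: Eight bonds to hydrogen pass untouched through the amide's cleavage, while propanal gives up two of its six.
A: Between the amino shift and the departure of the hydrogen molecule, zero-point energy shifts the second reaction's barrier by -6.0 and the first reaction's by -2.4 kcal/mol; 3.6 kcal/mol lies between the two steps, and the lower one is the second reaction's.
B: Keep the bonds to hydrogen in view, those of the methyl groups included.
A: With eight bonds to hydrogen drawn in the amide and six in propanal, the first reaction has eight modes above 2,500 cm-1 in the reactant and eight at the saddle point; the second has six and four; in both the first count equals the number of bonds to hydrogen atoms. Propanal is where C10-H10 breaks and C7-H7 breaks, and of the two zero-point steps the modes above 2,500 cm-1 give +0.3 in the first reaction and -8.3 kcal/mol in the second, 8.6 kcal/mol apart, the lower in the second reaction; all other modes together give -2.7 in the first and +2.3 kcal/mol in the second. As in 78 of 100 pairs of this kind, the reaction with a hydrogen among the atoms whose bonds form or break has the lower zero-point step. The modes above 2,500 cm-1 are the stretches of the bonds to hydrogen; in the second reaction the two bonds to hydrogen that break have no such stretch at the saddle point, and these stretches' zero-point energy comes off the barrier.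
B: Place the amino group's shift among reactions of its own sort.
A: For the amide, -2.4 kcal/mol is the first reaction's zero-point step; the 2,894 reactions from one molecule with no hydrogen among the atoms whose bonds form or break, whose changing bonds close a ring of four, have a median of -1.9, with the first tenth at -3.3 and the last at -0.8 kcal/mol: it lies between the two tenths. With propanal and its hydrogen molecule, the second reaction's zero-point step, -6.0 kcal/mol, lies between the first and the last tenth of the 184 reactions from one molecule, where two hydrogens leave carbon as a hydrogen molecule: median -6.3, first and last tenth -7.2 and -5.0 kcal/mol.
B: End on the two ketenes, bare and methyl-bearing.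
A: Amide against aldehyde, in electronic energy the second reaction's barrier is the higher by 1.9 kcal/mol; in free energy (low modes after Grimme, 1 M) the first reaction's is, by 2.3 kcal/mol: the order has turned round.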